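The forecaster saw the structures, the bonds that change, the level of theory and the medium, and it saw no number of the calculation. Its reading began from the step as drawn, `C[C:9](=[O:8])/[C:2](N)=[C:3](/N)C[CH3:6]>>C/[C:9]([OH:8])=[C:2](\N)[C:3]1(N)C[CH2:6]1`.

The drawing alone says a good deal. In the reactant, C2 and C3 are joined by a double bond, and each of them carries an amino group. C2 also bears an acetyl group, whose carbonyl is made up of C9 and O8, and C3 bears an ethyl chain that ends in the methyl carbon C6. Across the arrow, H6 leaves C6 and appears on O8, and C6 is joined to C3, so a three-membered ring closes. Two bonds form, C3-C6 and O8-H6, and one breaks, C6-H6. In the same step C9-O8 drops to a single bond, C2-C9 rises to a double bond, and C3-C2 drops to a single bond. The reacting atoms C3, C2, C9, O8, H6 and C6 form a ring of six atoms at the transition state.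

From these structures the forecaster reasoned that the two amino groups would push electron density into C2 and C3. It expected C3 to be a poor acceptor, and it thought this would raise the cost of forming C3-C6. The forecaster judged the carbonyl oxygen a reasonable acceptor for hydrogen, but it expected the change from conjugated ketone to enol to cost energy. Closing the three-membered ring was expected to add to that cost. The forecaster concluded that the product should lie considerably above the reactant in energy. The saddle point should then resemble the product, with C6-H6 substantially broken, O8-H6 largely made and C3-C6 inside bonding range. It expected a late transition state. Breaking an unactivated methyl carbon-hydrogen bond against the resistance of the amino groups should need a barrier above those of ordinary pericyclic hydrogen shifts. The forecaster guessed a figure for that barrier and for the distances C3-C6 and C6-H6.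

The calculation locates a stationary point with a single imaginary frequency of 358i cm-1. That mode involves all three of the forming and breaking bonds. C3-C6 makes up 57% of the stretching of the three forming and breaking bonds in the imaginary mode, and C6-H6 makes up 37% of the stretching of the three forming and breaking bonds in the imaginary mode. The remaining bond enters as well: O8-H6 makes up 6% of the stretching of the three forming and breaking bonds in the imaginary mode.

The distances come next, beginning with the bond that closes the ring. The optimised structure has a C3-C6 distance of 2.03 Å at the transition state. The forecast of 2.05 Å for C3-C6 is 0.02 Å longer than the calculated value and counts as a hit. For comparison, the path ends with a C3-C6 distance of 1.52 Å at the product end of the path.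

The bond that breaks starts from a C6-H6 distance of 1.10 Å at the reactant end of the path and reaches a C6-H6 distance of 1.79 Å at the transition state. On this distance, the forecast of 1.36 Å for C6-H6 is 0.43 Å shorter than the calculated value. On the oxygen side the computed geometry has an O8-H6 distance of 1.02 Å, and the path ends with an O8-H6 distance of 0.97 Å at the product end of the path.

Distances alone leave open how much bonding remains in each contact. Charges are IAO charges and bond orders are Wiberg bond orders in the IAO basis, at B3LYP-D3(BJ)/def2-SVP. The three bonds of the transfer and the ring closure carry a C3-C6 bond order of 0.47 at the transition state, an O8-H6 bond order of 0.70 and a C6-H6 bond order of 0.15. The three bonds of the backbone carry a C9-O8 bond order of 1.13, a C2-C9 bond order of 1.58 and a C3-C2 bond order of 1.10. The bond order of C3-C6 at the transition state, 0.47, is smaller than that of O8-H6, 0.70.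

Each of the three main bonds can be placed on its own scale. C3-C6 has covered 49% of the way to its product bond order at the transition state, while O8-H6 has covered 81% of the way to its product bond order. C6-H6 has covered 84% of the way to its product bond order. The three forming and breaking bonds have made 71% of their change in bond order on average. On the look of the structure as a whole, the blind forecast that the transition state would be late holds: the transition state is late.

The path has a single stage. As to the sequence, along the path C6-H6 changes before C3-C6, and along the path C3-C6 lags behind O8-H6.

The charges can be set side by side for four atoms. H6 carries a charge of 0.15 e on H6 at the reactant end of the path and a charge of 0.32 e on H6 at the transition state. C6 carries a charge of -0.37 e on C6 at the reactant end of the path and a charge of -0.50 e on C6 at the transition state. O8 carries a charge of -0.48 e on O8 at the reactant end of the path and a charge of -0.48 e on O8 at the transition state. C3 carries a charge of 0.19 e on C3 at the reactant end of the path and a charge of 0.18 e on C3 at the transition state.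

What remains is the energy of the step. Unless something else is named, an energy here is an electronic energy at M06-2X/def2-TZVP on geometries from B3LYP-D3(BJ)/def2-SVP in the gas phase, and a barrier is counted from the minimum at the reactant end of the path. The energy account opens with a reaction energy in electronic energy between the minima at the two ends of the path at M06-2X/def2-TZVP//B3LYP-D3(BJ)/def2-SVP in the gas phase that comes to 31.2 kcal/mol. The step costs a barrier of 57.6 kcal/mol in electronic energy above the minimum at the reactant end of the path at M06-2X/def2-TZVP//B3LYP-D3(BJ)/def2-SVP in the gas phase. The blind forecast of 62.0 kcal/mol for the barrier in electronic energy above the minimum at the reactant end of the path at M06-2X/def2-TZVP//B3LYP-D3(BJ)/def2-SVP in the gas phase lies 4.4 kcal/mol over the calculated value.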